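The bonds we have to deal with are the ones this drawing asks for: `C=C[N:2]=[N+:5]=[N-:4].C/[CH:9]=[CH:3]/C1CCCC1>>C=C[N:2]1[N:5]=[N:4][C@H:3](C2CCCC2)[C@H:9]1C`. N2-C9 and N4-C3 are the two bonds to make. C9-C3 drops to a single bond, and N2-N5 drops to a single bond. Let us see who carries what. N2 carries the vinyl group, C9 the methyl group and C3 the cyclopentyl group, and the new ring as drawn has five atoms: N2, N5, N4, C3 and C9. As drawn, from left to right, this step is a 1,3-dipolar cycloaddition of an azide to an alkene.

We now need a saddle point for this step, and we have one, optimised at B3LYP-D3(BJ)/def2-SVP along with the minima on both sides. At that saddle point the reacting atoms form a ring of five atoms. Every other level we bring to the board is a single point on those same geometries. So what is open? How high is the barrier at the geometry's own level? What does each of the other levels do to that barrier? And what becomes of the reaction energy?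

Unless something else is named, an energy here is an electronic energy at B3LYP-D3(BJ)/def2-SVP in the gas phase and a barrier is counted from the separated molecules. Two of the other levels keep the basis set of the geometry's own level, and we take those ahead of the third. To begin, going from B3LYP-D3(BJ)/def2-SVP to PBE0-D3(BJ)/def2-SVP//B3LYP-D3(BJ)/def2-SVP, in electronic energy in the gas phase, moves the barrier, counted from the separated molecules, by 0.3 kcal/mol: the two values count as about the same. Next, going from B3LYP-D3(BJ)/def2-SVP to ωB97X-D/def2-SVP//B3LYP-D3(BJ)/def2-SVP, in electronic energy in the gas phase, raises the barrier, counted from the separated molecules, by 4.6 kcal/mol. Now the basis set changes too: going from B3LYP-D3(BJ)/def2-SVP to M06-2X/6-311+G(d,p)//B3LYP-D3(BJ)/def2-SVP, in electronic energy in the gas phase, raises the barrier, counted from the separated molecules, by 6.0 kcal/mol.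

Those are the shifts, and we turn to the barriers themselves, in the same order of levels. The calculation starts us off with a 13.8 kcal/mol barrier in electronic energy above the separated molecules at B3LYP-D3(BJ)/def2-SVP in the gas phase. Beside it we write a 14.1 kcal/mol barrier in electronic energy above the separated molecules at PBE0-D3(BJ)/def2-SVP//B3LYP-D3(BJ)/def2-SVP in the gas phase. The next line on the board carries an 18.4 kcal/mol barrier in electronic energy above the separated molecules at ωB97X-D/def2-SVP//B3LYP-D3(BJ)/def2-SVP in the gas phase. Under those goes a 19.8 kcal/mol barrier in electronic energy above the separated molecules at M06-2X/6-311+G(d,p)//B3LYP-D3(BJ)/def2-SVP in the gas phase.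

Now the reaction energies, again level by level, for the two molecules on the left and the ring on the right. Computed for the step as drawn, the opening entry is a reaction energy that comes to -32.3 kcal/mol in electronic energy between the separate, relaxed molecules of the two sides at B3LYP-D3(BJ)/def2-SVP in the gas phase. Written beside it is a reaction energy that comes to -40.0 kcal/mol in electronic energy between the separate, relaxed molecules of the two sides at PBE0-D3(BJ)/def2-SVP//B3LYP-D3(BJ)/def2-SVP in the gas phase. Then we add a reaction energy that comes to -39.3 kcal/mol in electronic energy between the separate, relaxed molecules of the two sides at ωB97X-D/def2-SVP//B3LYP-D3(BJ)/def2-SVP in the gas phase. The board closes with a reaction energy that comes to -35.7 kcal/mol in electronic energy between the separate, relaxed molecules of the two sides at M06-2X/6-311+G(d,p)//B3LYP-D3(BJ)/def2-SVP in the gas phase.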